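Start with the bonds to be made and broken, and read them off this drawing: `[CH:8](=[CH:1]\C(=O)OCC)/[C@H](CCC(=O)N)NC(OC(C)(C)C)=O.o1[cH:4][cH:5][cH:2][cH:3]1>>C(C)OC(=O)[C@@H:1]1[C@H:4]2O[C@@H:3]([C@H:8]1[C@H](CCC(N)=O)NC(OC(C)(C)C)=O)[CH:2]=[CH:5]2`. C8-C3 forms and C1-C4 forms, so two new bonds link the substrate, the molecule on the left, to the furan. What gives way in return? No two bonded atoms come apart in the drawing. Instead, C1-C8 drops to a single bond, C3-C2 and C5-C4 each drop to a single bond, and C2-C5 becomes a double bond.

What sits on these atoms? C1 carries the ethyl ester group. C8 carries a stereocentre, and that centre bears the nitrogen of a tert-butyl carbamate and a chain ending in a primary amide. C3 and C4 are the two ring carbons bonded to the furan oxygen, and in the product that oxygen bridges them. C2 and C5 are the other two ring carbons.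

As drawn, the step is a Diels-Alder reaction.

Now, what is open? C1 and C8 carry different groups, so ask this: do C8-C3 and C1-C4 have one length at the transition state, or two? How do the bond orders look there? Which partner gives electrons? How high does the barrier lie, and where does the step end?

One convention for what comes next: GFN2-xTB gave charges and Wiberg bond orders. The energies and structures were computed with OrbMol v2, a neural network potential. The potential imitates ωB97M-V with def2-TZVPD. Geometries and energies both include a correction from a small network trained on like steps at the potential's target DFT level.

Take the lengths. In the calculation, C8-C3 in the transition state, 2.02 Å, is shorter than C1-C4, 2.19 Å. Set beside those, you have C8-C3 measuring 1.56 Å at the path's product end and C1-C4 measuring 1.55 Å at the product end.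

And the bond orders? The two new bonds appear as C8-C3 with a bond order of 0.44 at the saddle and C1-C4 with a bond order of 0.32. Of the bonds drawn double in the reactants, you meet C1-C8 with a bond order of 1.41, C3-C2 with a bond order of 1.28 and C5-C4 with a bond order of 1.31. The bond drawn single in the furan appears as C2-C5 with a bond order of 1.57.

Which partner gives electrons, then? Here the furan has given up electron density at the transition state, and the substrate has taken up electron density at the saddle point.

Now you can ask for the height.

Gas-phase electronic energy is meant, counted from the separated molecules.

The calculation places an 18.3 kcal/mol barrier in front of this step. And the two sides compared? For them you have a -16.2 kcal/mol reaction energy, between the isolated, relaxed molecules of both sides. One initial conformer underlies the barrier. The carbonyl group on the alkene lies under the diene (endo), and the other approach is not told here.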